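The four-membered ring of `C[C:4]1(C)[C:9](=O)[CH:2]=[C:6]1C1CC1` holds a carbonyl carbon, C9, with its oxygen. On one side of C9 stands C4, which carries two methyl groups. On the other side stands C2, which carries one hydrogen and is double-bonded to C6. C6 bears a cyclopropyl group and closes the ring through its bond to C4.

The step as drawn is `C[C:4]1(C)[C:9](=O)[CH:2]=[C:6]1C1CC1>>C[C:4](C)=[C:6](C1CC1)[CH:2]=[C:9]=O`.

The step drawn here, read from left to right, is an electrocyclic ring opening of a cyclobutenone to a vinylketene.

Which bonds have to change? On the right-hand side of the drawing, C9 and C4 are no longer joined: C9-C4 breaks. C9-C2 rises to a double bond, C6-C4 rises to a double bond, and C2-C6 drops to a single bond. C9 ends up with two double bonds, one to oxygen and one to C2. The cyclopropyl group and the two methyl groups stay on their carbons.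

What happens to the length of the breaking bond on the way to the saddle point? The optimised structures have C9-C4 at 1.57 Å at the reactant end of the path and C9-C4 at 2.11 Å at the transition state.

How far has that bond gone in terms of bond order, and where do its neighbours in the ring stand? Bond orders are Wiberg bond orders in the IAO basis and charges are IAO charges, at B3LYP-D3(BJ)/def2-SVP. The saddle point shows C9-C4 with a bond order of 0.40 at the transition state. C9-C4 stands at 58% of its change in bond order. Around the ring, the same structure has C9-C2 with a bond order of 1.38, C6-C4 with a bond order of 1.29 and C2-C6 with a bond order of 1.32.

Where between reactant and product does this structure lie? This is a central transition state. Does the path break up into separate phases? Along the path the bonds change in one stage.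

Does either end of the breaking bond take up charge as the two atoms part? The path starts with C9 with a charge of 0.37 e at the reactant end of the path and C4 with a charge of 0.00 e. The saddle point carries C9 with a charge of 0.39 e at the transition state and C4 with a charge of -0.04 e.

How high is the climb to this point? Energies are given in electronic energy at ωB97M-V/def2-TZVP//B3LYP-D3(BJ)/def2-SVP in the gas phase and a barrier is counted from the reactant at its lowest located minimum, unless something else is named. The calculation arrives at a 31.2 kcal/mol barrier at ωB97M-V/def2-TZVP//B3LYP-D3(BJ)/def2-SVP in the gas phase, in electronic energy, above the reactant at its lowest located minimum.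

What does a surrounding continuum do to the climb? At B3LYP-D3(BJ)/def2-SVP, in electronic energy, the SMD (solvation model based on density) continuum model of toluene in place of the gas phase raises the barrier, counted from the reactant at its lowest located minimum, by 1.2 kcal/mol. For the other medium, at B3LYP-D3(BJ)/def2-SVP, in electronic energy, the SMD (solvation model based on density) continuum model of acetonitrile in place of the gas phase raises the barrier, counted from the reactant at its lowest located minimum, by 2.2 kcal/mol.

Where does the step end, once `CC(C)=C(C=C=O)C1CC1` has formed? The path closes with a 4.5 kcal/mol reaction energy at ωB97M-V/def2-TZVP//B3LYP-D3(BJ)/def2-SVP in the gas phase, in electronic energy, between the reactant and the product, each at its lowest located minimum.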